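Which bonds change in the step `Clc1ccccc1-c1cccc[n:1]1.[CH2:5]1[O:3][O:2]1>>Clc1ccccc1-c1cccc[n+:1]1[O-:3].[CH2:5]=[O:2]`, and what stands on each side of it?

The step drawn here, read from left to right, is an oxidation of a pyridine at nitrogen to its N-oxide by a dioxirane.

N1-O3 has to form, and both O3-O2 and O3-C5 have to break. All three of these bonds meet at O3, the atom that passes from C5 and O2 to N1.

On the left stand two molecules. The first, `Clc1ccccc1-c1cccc[n:1]1`, is a pyridine: a six-membered ring of five carbons and one nitrogen. A single bond joins one of its ring carbons to a benzene ring, and that benzene ring carries a chlorine on the carbon next to the junction. The ring nitrogen is N1. Its two neighbours are ring carbons, one of which bears the chlorophenyl group; N1 carries no hydrogen and no formal charge. The second molecule, `[CH2:5]1[O:3][O:2]1`, is a dioxirane, a three-membered ring of one carbon and two oxygens. Its carbon is C5, which bears two hydrogens. Its oxygens are O2 and O3, bonded to each other and each bonded to C5, and neither has a formal charge.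

On the right stand two molecules again. The first, `[O-:3][n+:1]1ccccc1-c1ccccc1Cl`, is the pyridine oxide, in which O3 is bonded to N1 and to nothing else. N1 has a formal positive charge and O3 a formal negative one. The second, `[CH2:5]=[O:2]`, is formaldehyde, with C5 bearing its two hydrogens and O2. O2-C5 rises to a double bond, and O2 has no bond to any other atom.

By reaction energy is meant the difference between the separate, relaxed molecules of the two sides; one set of geometries, optimised at B3LYP-D3(BJ)/def2-SVP, serves both levels; all energies are electronic energies in the gas phase.

This step's reaction energy is -33.2 kcal/mol at B3LYP-D3(BJ)/def2-SVP and -26.3 kcal/mol at ωB97M-V/def2-TZVP: the reaction energy shifts by +6.9 kcal/mol.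

Within the class, over 36 counted steps, the shift has a median of +6.8 kcal/mol, eight of ten from +6.2 kcal/mol to +7.7 kcal/mol; among those counted, this step lies inside that span.

On a further step of the class, add 6.8 kcal/mol to its reaction energy at B3LYP-D3(BJ)/def2-SVP to estimate the one at ωB97M-V/def2-TZVP, give or take 0.9 kcal/mol, as far as that span reaches from the median; it is the shift's spread that the margin measures: how near either level comes to the true value is another matter.

For this step the rule yields -33.2 kcal/mol plus 6.8 kcal/mol, that is -26.4 kcal/mol; the value computed at ωB97M-V/def2-TZVP is -26.3 kcal/mol, a gap of 0.1 kcal/mol, inside the margin; without the median shift the two values lie 6.9 kcal/mol apart.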